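`C[C:7](=[CH2:3])[CH-:2][N+:5](c1ccc(C#N)cc1)=[CH2:4]>>C[C:7]1=[CH:2][N:5](c2ccc(C#N)cc2)[CH2:4][CH2:3]1`

`C[C:7](=[CH2:3])[CH-:2][N+:5](c1ccc([N+](=O)[O-])cc1)=[CH2:4]>>C[C:7]1=[CH:2][N:5](c2ccc([N+](=O)[O-])cc2)[CH2:4][CH2:3]1`

Taken from left to right as drawn, the one reaction is a 1,5-electrocyclisation of a C-vinyl azomethine ylide and so is the other.

One group separates the two drawings: the aryl group on N5 has a cyano group at its para position in the 4-cyanophenyl member and a nitro group there in the 4-nitrophenyl member. The left-hand side of each reaction is an open chain. C3 is a methylene end, double-bonded to C7; C7 carries a methyl group and is single-bonded to C2; C2 bears one hydrogen and a formal negative charge and is bonded to N5; N5 bears a formal positive charge and is double-bonded to C4, a second methylene end. The right-hand side of each reaction is a five-membered ring with one nitrogen in it. Its ring bonds are N5-C2, C2-C7, C7-C3, C3-C4 and C4-N5.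

The same changes apply to both members. C4-C3 forms, and this new bond closes the ring. C2-C7 rises to a double bond, while N5-C4 and C7-C3 each drop to a single bond. The formal charges on C2 and N5 are gone. The aryl group is bonded directly to N5, an atom whose bonds change, on both sides. The cyano or nitro group stands further off, on the ring carbon opposite the one bonded to N5.

Lower means further towards the negative; at 1.0 kcal/mol or less apart, two reaction energies are too close to call; the four numbers rest on the structures optimised at B3LYP-D3(BJ)/def2-SVP, on which the harmonic frequencies are computed at the same level; right-hand side less left-hand side, taken between the reactant and the product, each at its lowest located minimum: that is either member's reaction energy; what is compared throughout is the reaction energy at B3LYP-D3(BJ)/def2-SVP in the gas phase; free energy is meant at 298.15 K, with each molecule as an ideal gas at 1 atm. For the reaction energy in electronic energy the calculation returns -49.7 kcal/mol for the 4-cyanophenyl member and -50.9 kcal/mol for the 4-nitrophenyl member; the two differ by 1.2 kcal/mol, with the 4-nitrophenyl member the lower. The reaction energies in free energy are -46.9 kcal/mol (the 4-cyanophenyl member) and -48.1 kcal/mol (the 4-nitrophenyl member); the 4-nitrophenyl member's reaction energy is the lower of the two, by 1.2 kcal/mol. The difference, the 4-nitrophenyl member's reaction energy less the 4-cyanophenyl member's, is itself a reaction energy: that of a formal exchange, the 4-nitrophenyl member's reaction run forwards and the 4-cyanophenyl member's run backwards. From electronic energy to free energy, +2.8 kcal/mol is the shift of the 4-cyanophenyl member's reaction energy and +2.8 kcal/mol that of the 4-nitrophenyl member's: the difference stays at -1.2 kcal/mol, the same to the tenth. For 122 pairs from 78 reactions of the class, one reaction energy shifts by 2.7 kcal/mol and a pair's difference by 0.3 kcal/mol (median sizes); in eight pairs out of ten the difference changes by 0.9 kcal/mol at most; ranking is possible in electronic energy for 107 pairs: in free energy the ranking comes out the same in 100, opposite in none, too close to call in 7; that count includes this pair. If a further pair from the class is to be judged, carry the difference in electronic energy over unchanged; eight times out of ten the difference in free energy lies within 0.9 kcal/mol of that; the lower member stays the lower in 100 of 107 pairs that can be ranked; for a single reaction energy the median shift is 2.7 kcal/mol, two times the difference's 0.3 kcal/mol or more; the accuracy of the harmonic treatment is not what these counts test. In this pair the difference is the same to the tenth at both settings, within the rule's 0.9 kcal/mol; the 4-nitrophenyl member stays the lower member, in electronic energy and in free energy.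

How often such an estimate holds was counted on some computed cases of the class; for further cases it may hold less often.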